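`Br/[CH:9]=[CH:5]/[CH:8]=[CH2:1].O=C1C=CC(=O)[CH:6]=[C:3]1F`

Let us stay at the board a while. On seeing the two structures, the forecaster thought of a cycloaddition between a four-carbon diene and one double bond of a six-membered ring dione. The forecaster reasoned that the fluorine should polarise that double bond and that C6 would be its more electrophilic end, a ranking that is probably mistaken, since fluorine as a pi donor tends to make C6 the more electron-rich end. It reasoned that the free methylene end of the diene would bind to C6 more tightly. The bond between the carbon with bromine and the carbon with fluorine was expected to stay long at the saddle point, since both ends carry a substituent and the product carbon there would have four carbon or halogen neighbours. For the barrier, the forecaster argued that the dione's acceptor orbital should lie low and help, while the bromine and the quaternary carbon would resist. With both new bonds still long and the diene little puckered, the forecaster concluded that the saddle point would come early.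

Now we draw what we have. For the names we use from here on, partner A is `[CH2:1]=[CH:8]/[CH:5]=[CH:9]/Br`, which bears C1, C5, C8 and C9, and partner B is `O=C1C=CC(=O)[C:3](F)=[CH:6]1`, which bears C3 and C6. In the labelled form the diene is `Br/[CH:9]=[CH:5]/[CH:8]=[CH2:1]`, and we see bromine on C9 and the methylene end at C1. In `O=C1C=CC(=O)[CH:6]=[C:3]1F` the fluorine stands on C3, and C6 next to it carries a hydrogen. The product is `O=C1C=CC(=O)[C@@:3]2(F)[C@@H:9](Br)[CH:5]=[CH:8][CH2:1][C@@H:6]12`. Two bonds form, C1-C6 and C9-C3, and the reacting atoms make a ring of six atoms at the transition state, in the endo shape. C8-C5 rises to a double bond in the product. C1-C8 drops to a single bond, C5-C9 drops to a single bond, and C6-C3 drops to a single bond.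

We start with geometry, at the methylene end. The optimised saddle point has C1-C6 measuring 2.00 Å at the transition state, and the forecast of 2.15 Å for C1-C6 is 0.15 Å longer than the calculated value and counts as a hit. Then we go to the end with the two halogens. There we find C9-C3 measuring 2.52 Å. On that distance, the forecast of 2.55 Å for C9-C3 is 0.03 Å longer than the calculated value and counts as a hit. At the end of the path these settle to C1-C6 measuring 1.53 Å at the product end of the path and C9-C3 measuring 1.54 Å. What moves at the saddle point? The structure has a single imaginary frequency of 505i cm-1, and in it C1-C6 makes up 85% of the stretching of the two forming bonds in the imaginary mode.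

Next we ask how much bonding is present, and we need a convention: by bond order is meant the Wiberg bond order in the IAO basis, by charge the IAO charge, at B3LYP-D3(BJ)/def2-SVP. In the calculation, the bond order of C9-C3 at the transition state, 0.22, is smaller than that of C1-C6, 0.49. Counted as progress, C1-C6 stands at 48% of its change in bond order at the transition state, and C9-C3 stands at 21% of its change in bond order. The old pi bonds can be read the same way: the diene shows C1-C8 with a bond order of 1.37 and C5-C9 with a bond order of 1.49, with C8-C5 with a bond order of 1.41 between them. Across the pair, the two forming bonds have made 35% of their change in bond order on average. The blind forecast that the transition state would be early holds: the saddle point is early.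

Which way do the electrons go? The frontier orbitals give a gap of 2.6 eV from the HOMO of partner A to the LUMO of partner B at B3LYP-D3(BJ)/def2-SVP, and the gap from the HOMO of partner B to the LUMO of partner A at B3LYP-D3(BJ)/def2-SVP, 6.5 eV, is larger than the gap from the HOMO of partner A to the LUMO of partner B at B3LYP-D3(BJ)/def2-SVP, 2.6 eV. At the saddle point partner A has given up 0.17 e of charge at the transition state.

Now the energies, and again a convention before we write any: unless something else is named, an energy here is an electronic energy at PBE0-D3(BJ)/def2-TZVP on geometries from B3LYP-D3(BJ)/def2-SVP in the gas phase, and a barrier is counted from the separated molecules. We split the climb into its parts. Bending the diene costs 20.1 kcal/mol of electronic energy to distort partner A into its transition-state shape at B3LYP-D3(BJ)/def2-SVP in the gas phase. The ring dione needs 11.9 kcal/mol of electronic energy to distort partner B into its transition-state shape at B3LYP-D3(BJ)/def2-SVP in the gas phase. Against these stands an electronic interaction energy of -23.7 kcal/mol between the two distorted partners at the transition state at B3LYP-D3(BJ)/def2-SVP in the gas phase. On the geometry's own level this leaves a barrier of 8.4 kcal/mol in electronic energy above the separated molecules at B3LYP-D3(BJ)/def2-SVP in the gas phase. Beyond the saddle point the product comes with a -43.7 kcal/mol reaction energy in electronic energy between the separate, relaxed molecules of the two sides at PBE0-D3(BJ)/def2-TZVP//B3LYP-D3(BJ)/def2-SVP in the gas phase. With the triple-zeta energies the calculation arrives at a barrier of 9.7 kcal/mol in electronic energy above the separated molecules at PBE0-D3(BJ)/def2-TZVP//B3LYP-D3(BJ)/def2-SVP in the gas phase. Here the blind forecast of 14.0 kcal/mol for the barrier in electronic energy above the separated molecules at PBE0-D3(BJ)/def2-TZVP//B3LYP-D3(BJ)/def2-SVP in the gas phase lies 4.3 kcal/mol over the calculated value.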